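Bonds to make in `[N-:2]=[N+:8]=[O:5].COc1cccc(C[C:7]#[CH:3])c1>>COc1cccc(C[c:7]2[o:5][n:8][n:2][cH:3]2)c1`: O5-C7 and N2-C3. The step drawn here, read from left to right, is a 1,3-dipolar cycloaddition of nitrous oxide to an alkyne. No bond breaks outright in the drawing, and the existing bonds to keep an eye on are O5-N8 and C7-C3. Start with the small molecule: nitrous oxide is drawn as a chain of three atoms, with N2 at one end carrying the formal negative charge, N8 in the middle carrying the formal positive charge, and O5 at the other end, joined to N8 by a double bond. The other molecule is a terminal alkyne, with C7 and C3 sharing the triple bond. C3 carries one hydrogen and takes N2. C7 carries a methylene group and takes O5. That methylene links to a benzene ring, with a methoxy group meta to it. O5-N8 drops to a single bond. C7-C3, triple in the alkyne, is a double bond in a Kekulé drawing of the product. New in the product is a neutral five-membered ring of O5, N8, N2, C3 and C7, where C3 bears the hydrogen, C7 bears the methylene, and the two nitrogens bear only their ring bonds.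

One level throughout, B3LYP-D3(BJ)/def2-SVP, geometries and harmonic frequencies included; 298.15 K, ideal gases at 1 atm each; in this class two molecules meet at the saddle point; each barrier is taken from the separated molecules. To the electronic barrier are added the changes in zero-point energy and thermal enthalpy and the entropy term, which is minus the temperature times the change in entropy. On this step a correction of +10.6 kcal/mol links the electronic barrier, 22.7 kcal/mol, to the barrier in free energy, 33.3 kcal/mol. Two molecules become one unit at the saddle point, so free motion turns into vibration: the entropy term alone comes to +10.6 kcal/mol. With 119 of the class's steps counted the median correction is +11.0 kcal/mol; four in five range from +10.5 kcal/mol to +12.3 kcal/mol; the step told here lies inside that range. The electronic barrier of a further step, raised by 11.0 kcal/mol, estimates the barrier in free energy; the margin, 1.3 kcal/mol, was enough for at least four in five counted steps. Tried on this step: 22.7 kcal/mol and 11.0 kcal/mol add up to 33.7 kcal/mol; the calculation gives 33.3 kcal/mol: 0.4 kcal/mol off, inside the margin.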